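Student: This step has two molecules on the left and one on the right; how far is its reaction energy corrected, and which way?

Tutor: Start with the drawing and the groups on its reacting atoms: `C=C/[CH:5]=[N+:3](/C)[CH2-:8].CC[C:2]#[CH:4]>>C=C[C@@H:5]1[N:3](C)[CH2:8][CH:4]=[C:2]1CC`. The step drawn here, read from left to right, is a 1,3-dipolar cycloaddition of an azomethine ylide to an alkyne.

The ylide `C=C/[CH:5]=[N+:3](\[CH2-:8])C` is built on the three-atom chain C5, N3, C8. C5 carries a vinyl group and one hydrogen, and a double bond joins it to N3. N3 carries a methyl group and the formal positive charge. C8 is a methylene end with the formal negative charge. The alkyne `[CH:4]#[C:2]CC` has an ethyl group on C2 and one hydrogen on C4, and a triple bond joins these two carbons. The product `C=C[C@H]1C(CC)=CCN1C` is a single neutral molecule with a five-membered ring of four carbons and one nitrogen.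

Two bonds form, C5-C2 and C8-C4. The new bond C5-C2 links the carbon bearing the vinyl group to the carbon bearing the ethyl group. The new bond C8-C4 links the methylene end to the alkyne carbon bearing hydrogen. C5-N3 drops to a single bond, and C2-C4 drops to a double bond. No pair of atoms loses its bond altogether. The formal charges on N3 and C8 are gone from the product. C5 is a stereocentre there, drawn with one definite configuration.

The two reaction energies told here are taken between the separate, relaxed molecules of the two sides, as the product side's energy less the reactant side's; the geometries, the harmonic frequencies and the energies all come from one level, B3LYP-D3(BJ)/def2-SVP in the gas phase; the class is one in which two molecules become one; each species counts as an ideal gas at 1 atm, 298.15 K. This step has an electronic reaction energy of -77.3 kcal/mol; in free energy it stands at -58.9 kcal/mol: a correction of +18.4 kcal/mol. +14.9 kcal/mol is the entropy term by itself: two freely moving molecules have become one, which trades translation and rotation for vibration; zero-point energy and thermal enthalpy make up the other +3.5 kcal/mol of the correction. Class aside, over 22,021 computed steps in which two molecules become one, none larger than 28 non-hydrogen atoms, the correction has a median of +18.1 kcal/mol, and four in five lie between +16.1 kcal/mol and +19.7 kcal/mol; for a similar step of a class not counted here: add 18.1 kcal/mol to its electronic reaction energy; margin 2.0 kcal/mol. That margin comes from the classes counted, most of them cycloadditions, and does not hold for every class: many steps that join two molecules add only about 15 kcal/mol. The 482 steps counted for this class have their median correction at +17.9 kcal/mol, and four in five of the corrections lie between +16.3 kcal/mol and +19.5 kcal/mol; this step's own correction lies inside that range. For a further step of the class: add 17.9 kcal/mol to its electronic reaction energy to obtain the one in free energy; margin 1.6 kcal/mol (how far that range reaches from its median); such a margin covers the correction alone and says nothing of how accurate either reaction energy is. On this step, by the count of molecules alone, -77.3 kcal/mol plus 18.1 kcal/mol gives -59.2 kcal/mol, 0.3 kcal/mol from the computed -58.9 kcal/mol: inside the count's margin of 2.0 kcal/mol. With the class known, -77.3 kcal/mol plus 17.9 kcal/mol comes to -59.4 kcal/mol, which leaves 0.5 kcal/mol to the computed -58.9 kcal/mol, inside the class's margin of 1.6 kcal/mol; here the coarser rule comes nearer.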